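At the reactant end of the path, before any bond has started to change, the reaction stands as drawn: `FC(F)[CH2:9][C:2][Cl:3]>>FC(F)/[CH:9]=[CH:2]\[Cl:3]`. The step drawn here, read from left to right, is a 1,2-shift of hydrogen in a singlet carbene.

The left-hand structure is an open chain of three carbon atoms. Its terminal carbon, C2, is the carbene centre: it has only two bonded neighbours, C9 and Cl3, and carries no hydrogen. The middle carbon, C9, is a methylene group with four neighbours: C2, the carbon of a difluoromethyl group, the hydrogen H9 and a second hydrogen. The third carbon of the chain bears two fluorine atoms and one hydrogen, and none of its bonds stands among those that change. The chlorine therefore sits directly on the atom that receives the hydrogen, and the difluoromethyl group sits directly on the atom that gives it up. The fluorine atoms stand on the carbon next to C9, and neither of them is bonded to a reacting atom.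

The right-hand structure is an open-chain alkene with the same three carbons in the same sequence. C9 has three neighbours here: the difluoromethyl carbon, its remaining hydrogen and C2. C2 also has three: C9, Cl3 and the former H9. The double bond joins C9 and C2, and the difluoromethyl group and the chlorine are drawn cis across it.

Reading from one structure to the other gives the changes. One bond forms, H9-C2, and one breaks, H9-C9: the hydrogen H9 passes from C9 to the neighbouring carbon C2. C9-C2 rises to a double bond. C2-Cl3 is drawn as a single bond on both sides. No carbon-carbon bond is made or lost, the chlorine stays on C2, and the difluoromethyl group stays on C9. Both structures hold the same atoms, with no partner coming in and none leaving. How far have H9-C2 and H9-C9 come at the saddle point of this path?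

At B3LYP-D3(BJ)/def2-SVP in the gas phase: electronic energies, counted from the minimum at the reactant end of the path; a bond's progress is the share made of its change in Wiberg bond order between the path's two ends. The barrier comes to 13.7 kcal/mol, the reaction energy to -60.9 kcal/mol. At the saddle point H9-C2 measures 1.34 Å (bond order 0.43) and H9-C9 measures 1.30 Å (bond order 0.48). On the mean the two forming and breaking bonds have come 45% of their way at the saddle point; the 74 steps of its class computed alike show a median of 48%, eight of ten between 38% and 52%: this step lies inside that span. Up to a reaction energy of -53.6 kcal/mol, their median, these steps make up the more downhill half, with saddle points at a median of 44%; the other half at 51%: in this class the bonds have come less far at the saddle points of the more downhill steps; this step is of the more downhill half. Its class beside two others computed alike, in the order of their median reaction energies; each gives that median and the median of how far the bonds have come at the saddle points: this step's class, 74 steps: -53.6 kcal/mol, 48%; a six-electron ring closure of a dienylketene to a cyclohexa-2,4-dienone, 118 steps: -28.6 kcal/mol, 27%; a retro-hetero-Diels-Alder loss of carbon dioxide from a 3,6-dihydro-2-pyranone to a diene, 482 steps: -0.4 kcal/mol, 53%. A next step of this step's class has 10 points to allow for around the class's median: eight of ten or more of its steps keep within that; less far the more downhill that next step is.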